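The structures come first: `c1oc(nc1C(=O)OCc1c2[c:7](cn(Cc3cc(ccc3)F)c2ccc1)[Cl:3])/C=C\CNC(=O)OC.c1cc(cc[c:2]1[O-:9])F>>c1(F)cccc(c1)Cn1c[c:7](c2c1cccc2COC(c1nc(/C=C\CNC(OC)=O)oc1)=O)[O:9][c:2]1ccc(cc1)F.[Cl-:3]`. The forecaster's first thought on seeing them was that C7 should be a poor electrophile. The forecaster reasoned that C7 lay on the electron-rich pyrrole part of the indole, with donation from the nitrogen lone pair adding electron density. The forecaster assumed that no group directly on the ring could accept the incoming charge. The forecaster thought that the ester group lay too distant and would withdraw only weakly by induction. The forecaster concluded that a stable addition intermediate was unlikely. The forecaster judged the phenoxide a delocalised, moderately weak nucleophile, but a bare anion should attack readily. Ion-dipole attraction should also lower the electronic barrier. The forecaster thought that the free-energy cost of bimolecular association and the electron-rich ring would set the height of the barrier. The forecaster argued that the ring would hold charge poorly, so bond breaking would have to accompany bond making. The C7-Cl3 bond should be clearly stretched at the saddle point, and the C7-O9 bond should be fairly advanced.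

The drawn structures fix what changes. The substrate carries Cl3 on C7, and the 4-fluorophenoxide carries its negative charge on O9, which is bonded to C2. In the drawn product, O9 is bonded to both C7 and C2, and chloride stands apart. The C7-O9 bond forms and C7-Cl3 breaks. The step is an attack by an anion on a halogen-bearing aromatic carbon. Both energies and geometries were produced by OrbMol v2 (a neural network potential). For the energies, numbers mean gas-phase free energy (1 atm, 298 K, Grimme's treatment of low modes), counted from the isolated molecules, if nothing else is said.

How high is the climb? The reactants face a barrier of 22.8 kcal/mol. The blind guess of 30.0 kcal/mol for the barrier proved 7.2 kcal/mol too high. The whole step carries a reaction energy of -15.4 kcal/mol, between the isolated, relaxed molecules of the two sides. The path was followed from one initial conformer.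

Now the new bond to oxygen. In the product, the computation finds C7-O9 measuring 1.37 Å at the path's end. The optimised saddle point shows C7-O9 at 1.76 Å at the saddle point. The guess of 1.80 Å for C7-O9 lay 0.04 Å too long. GFN2-xTB supplied the Wiberg bond orders and the charges. That same structure carries a bond order of 0.50 for C7-O9 at the transition state and a bond order of 1.21 for C2-O9.

There remains the bond to chlorine, where the saddle point carries a bond order of 0.79 for C7-Cl3. The reactant has C7-Cl3 of length 1.72 Å at the path's start, and the optimised saddle point shows C7-Cl3 measuring 1.86 Å in the transition state. The forecast of 2.15 Å for C7-Cl3 turned out 0.29 Å too long. The potential mimics ωB97M-V with def2-TZVPD. The energy of the saddle point was lowered by three tenths of a kcal/mol, a correction fitted to DFT on related steps.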